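The question is which bonds change in `COC[CH2:4][C:3](=O)[N:1]=[N+:9]=[N-:8]>>COC[CH2:4][N:1]=[C:3]=O.[N:9]#[N:8]` and how high the barrier of this step is.

Two bonds break, C4-C3 and N1-N9, and one new bond forms, C4-N1. Reading the reactant, `COC[CH2:4][C:3](=O)[N:1]=[N+:9]=[N-:8]`, gives the starting point for each of them. C3 is the carbonyl carbon of an acyl azide: it carries the oxygen, the methylene carbon C4 and the azide nitrogen N1, and its bond to N1 is drawn single. N1 is double-bonded to N9, which bears the positive formal charge, and N9 is double-bonded to N8, which bears the negative one. C4 stands at the head of a short chain that ends in a methoxy group. The second methylene carbon and the methoxy group hold no bond that changes, and they stay as drawn on both sides.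

Now take the atoms one at a time into the products, `COC[CH2:4][N:1]=[C:3]=O` and `[N:9]#[N:8]`. C4 is bound to N1 on the product side, so the chain has passed from carbon to nitrogen. C3 has lost C4 and keeps its oxygen and N1, so C3-N1 rises to a double bond and C3 ends with two double bonds, one to N1 and one to oxygen. N1 has lost N9 and gained C4; with a single bond to C4 and a double bond to C3, it is neutral in the isocyanate. N9 stays bound to N8 alone, and N9-N8, double in the azide, rises to a triple bond in dinitrogen. The formal charges of the azide are gone, since both products are neutral. One molecule goes in, two come out, and all of these changes belong to the same step.

No structure was relaxed in a solvent: each number there rests on single points at the gas-phase geometries and is set against the gas phase; energies are electronic, at B3LYP-D3(BJ)/def2-SVP, the barrier counted from the minimum at the reactant end of the path; 0.5 kcal/mol or less counts as about the same.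

The calculation gives this step a barrier of 35.7 kcal/mol in the gas phase.

In the conductor-like model acetonitrile lowers the barrier by 0.8 kcal/mol and toluene lowers it by 0.5 kcal/mol: the second counts as about the same as in the gas phase.

In SMD acetonitrile lowers the barrier by 0.3 kcal/mol and toluene lowers it by 0.1 kcal/mol: both count as about the same as in the gas phase.

The conductor-like model and SMD lie within 0.5 kcal/mol of each other in the barrier, for each solvent.

Charges are IAO charges.

The labelled atoms are the methylene carbon C4, the carbonyl carbon C3 and the azide nitrogens N1, N9 and N8; at them C4-N1 forms, C4-C3 and N1-N9 break, C3-N1 rises to a double bond and N9-N8 rises to a triple bond.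

The labelled atoms bear 0.41 e less charge, whatever its sign, at the transition state than at the reactant end of the path.

Of every 100 steps computed alike whose labelled atoms bear over 0.10 e less charge, signs aside, at the transition state, acetonitrile in the conductor-like model lowers the barrier in 31, leaves it about the same in 36 and raises it in 33: this step is one of the 31 with the lower barrier; in SMD acetonitrile leaves this step's barrier about the same. This step's gas-phase barrier is better taken from ωB97M-V/def2-TZVP, which on the same geometries gives 27.4 kcal/mol.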